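Look at the groups on the reacting atoms: in `C=C([N:3]=[CH2:8])/[C:6](C)=[CH:1]\C>>C=C1[N+:3](=[CH2:8])[C@@H:1](C)[C-:6]1C`, C1 bears a methyl group and one hydrogen, C6 bears a methyl group, and N3 bears the methylene end C8. In this step a carbon-nitrogen bond forms and a carbon-carbon double bond becomes a single bond; the steps of its class, steps that start from one molecule, taken from a public data set and computed anew, all share this pattern of bonds between the same elements. Of a structure only the changing bonds, and which of them have an atom in common, decide on membership; 10 non-hydrogen atoms is the largest member's size.

What are you looking at on the left? An open chain with no ring in it. Its spine runs from C8 through N3 to an unlabelled carbon that carries a terminal methylene group, and from that carbon on to C6 and C1. You can count three double bonds in it: one between C8 and N3, one between C6 and C1, and one from the unlabelled carbon to its methylene group. Which atoms meet in this step? N3 and C1: the C1-N3 bond forms, and C6-C1 drops to a single bond. What does the right side show you? A new four-membered ring of N3, C1, C6 and the unlabelled carbon. N3 now bears a formal positive charge, and C6 bears a formal negative charge. C1 is now a stereocentre, with its methyl group, its hydrogen, N3 and C6 around it.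

Counted from the minimum at the reactant end of the path: electronic energies, gas phase, geometries from B3LYP-D3(BJ)/def2-SVP throughout. This step's barrier is 57.2 kcal/mol at B3LYP-D3(BJ)/def2-SVP and 61.5 kcal/mol at ωB97M-V/def2-TZVP: it moves by +4.3 kcal/mol. The class's own record, 96 steps computed alike: a median move of -0.5 kcal/mol, eight of ten from -3.4 kcal/mol to +2.8 kcal/mol: this step lies over the upper end of that span. In the median the class hardly moves, by -0.5 kcal/mol: what matters is the allowance; the barrier at ωB97M-V/def2-TZVP of a next step computed alike is estimated by its barrier at B3LYP-D3(BJ)/def2-SVP with the class's median added, give or take 3.3 kcal/mol: the sum lay that near in eight of ten or more of the steps counted. For this step the sum of 57.2 kcal/mol and the median is 56.7 kcal/mol; the barrier at ωB97M-V/def2-TZVP is 61.5 kcal/mol, 4.8 kcal/mol away, outside the allowance; without the median the distance is 4.3 kcal/mol; here the barrier at B3LYP-D3(BJ)/def2-SVP taken as it is lies nearer than the sum. This step is one of the 96 steps counted.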